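The trifluoromethoxy member: `O=[C:1]1[CH2:5]/[C:2](=C/OC(F)(F)F)[O:4]1>>O=[C:1]=[O:4].FC(F)(F)OC=[C:2]=[CH2:5]`. The isopropoxy member: `CC(C)O/C=[C:2]1/[CH2:5][C:1](=O)[O:4]1>>CC(C)OC=[C:2]=[CH2:5].O=[C:1]=[O:4]`.

The two reactions drawn here belong to one class: read from left to right, each is a loss of carbon dioxide from a 4-alkylidene beta-lactone to an allene.

One change between the two structures: the trifluoromethoxy member has a trifluoromethoxy group where the isopropoxy member has an isopropoxy group. The rest of the drawing is shared, labels included. Each reactant is a lactone with a four-membered ring of three carbons and one oxygen, plus an exocyclic carbon-carbon double bond. Going round the ring: C1 is the carbonyl carbon, C5 the ring methylene, C2 the ring carbon carrying the exocyclic double bond, and O4 the ring oxygen, joined to C1 and C2. Two bonds break, C1-C5 and C2-O4, and none forms. C5-C2 rises to a double bond, and C1-O4 rises to a double bond. The changed group stands on the exocyclic carbon through its ether oxygen. That carbon is unlabelled and bonded to C2, so the group sits next to a reacting atom. C1, O4 and the carbonyl oxygen leave as carbon dioxide. C5, C2 and the exocyclic carbon make up the allene, with C5 as its methylene end, C2 as its central carbon and the changed group on its other end.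

The two barriers have the same kind of zero: the reactant at its lowest located minimum; gaps of 1.0 kcal/mol or less are left uncalled; all barriers here come from one level, B3LYP-D3(BJ)/def2-SVP, in the gas phase; both kinds of energy are computed on one set of geometries, optimised at B3LYP-D3(BJ)/def2-SVP, with the harmonic frequencies from there; a free energy here means 298.15 K and an ideal gas at 1 atm for every molecule.

In electronic energy the calculation gives 54.5 kcal/mol for the trifluoromethoxy member and 47.5 kcal/mol for the isopropoxy member; between the two lies a gap of 7.0 kcal/mol, the isopropoxy member being the lower.

In free energy the barrier is 50.7 kcal/mol for the trifluoromethoxy member and 43.6 kcal/mol for the isopropoxy member; between the two lies a gap of 7.1 kcal/mol, the isopropoxy member being the lower.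

The change from electronic energy to free energy moves the trifluoromethoxy member's barrier by -3.8 kcal/mol and the isopropoxy member's by -3.9 kcal/mol; taken as the isopropoxy member's barrier less the trifluoromethoxy member's, the gap is -7.0 kcal/mol in electronic energy and -7.1 kcal/mol in free energy, a move of 0.1 kcal/mol.

For the 59 pairs counted in this class, which 50 reactions make up, the sizes of the moves have these medians: 4.0 kcal/mol for a barrier, 0.6 kcal/mol for a gap; for eight of ten gaps the move is 0.8 kcal/mol or less; among the 42 pairs with a called gap in electronic energy the order is the same in free energy for 38, the other way round for none and too close to call for 4; the count takes in this pair too.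

For a further pair of this class, the gap in electronic energy stands for the gap in free energy, give or take 0.8 kcal/mol in eight cases of ten; against a gap's 0.6 kcal/mol, a barrier's own median move is 4.0 kcal/mol: twice as much or more; what is counted is what the change of the kind of energy does to a pair's gap, not the error of the harmonic treatment.

This pair's own move of the gap, 0.1 kcal/mol, lies within the 0.8 kcal/mol that covers eight cases of ten; the isopropoxy member has the lower barrier in electronic energy and in free energy alike: the order holds.

How often such an estimate holds was counted on some computed cases of the class; for further cases it may hold less often.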